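`C[CH:1]([NH:5][CH2:4]N)[CH:7](O)O`

Two bonds break and one forms in this step: C7-C1 breaks, C4-H4 breaks, and C7-H4 forms. The labelled reaction is `C[CH:1]([NH:5][CH2:4]N)[CH:7](O)O>>C[CH-:1]/[NH+:5]=[CH:4]/N.O[CH2:7]O`. In the reactant `C[CH:1]([NH:5][CH2:4]N)[CH:7](O)O`, C1 carries a methyl group, the nitrogen N5 and the carbon C7, which itself holds two hydroxyl groups. N5 is joined on its other side to C4, a carbon with an amino group and the hydrogen H4. The hydrogen that C4 gives up is the one that C7 takes up, so the dihydroxymethyl carbon departs from C1 as a neutral molecule, `OCO`. What remains is `C[CH-:1]/[NH+:5]=[CH:4]/N`, drawn with a negative formal charge on C1, a positive formal charge on N5 and a double bond between N5 and C4.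

As drawn, the step turns one neutral molecule into a neutral fragment and a partner with separated formal charges. How high does the saddle point for such a fragmentation lie, and what does the step cost from one end of the path to the other? A second question belongs to any discussion of a single computed case. How does the number differ when the energy is evaluated again at other levels, with the saddle point and both minima kept as they were optimised?

On conventions: the level is B3LYP-D3(BJ)/def2-SVP in the gas phase and the energies are given in electronic energy, unless something else is named; a barrier is counted from the minimum at the reactant end of the path. For the fragmentation of `CC(NCN)C(O)O` the calculation finds a barrier of 81.1 kcal/mol in electronic energy above the minimum at the reactant end of the path at B3LYP-D3(BJ)/def2-SVP in the gas phase. Across the whole step it yields a 41.4 kcal/mol reaction energy in electronic energy between the minima at the two ends of the path at B3LYP-D3(BJ)/def2-SVP in the gas phase.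

The nearest relative of the geometry's own level is the same level with the dispersion term left out. There the energies are a barrier of 81.3 kcal/mol in electronic energy above the minimum at the reactant end of the path at B3LYP/def2-SVP//B3LYP-D3(BJ)/def2-SVP in the gas phase and a 39.3 kcal/mol reaction energy in electronic energy between the minima at the two ends of the path at B3LYP/def2-SVP//B3LYP-D3(BJ)/def2-SVP in the gas phase. As for the contribution of that term, at B3LYP-D3(BJ)/def2-SVP, in electronic energy, the D3(BJ) dispersion term moves the barrier, counted from the minimum at the reactant end of the path, by 0.2 kcal/mol, which counts as about the same.

The two remaining levels are single points on the same optimised structures. One of them returns a barrier of 89.5 kcal/mol in electronic energy above the minimum at the reactant end of the path at M06-2X/def2-TZVP//B3LYP-D3(BJ)/def2-SVP in the gas phase. Against the geometry's own level, in electronic energy in the gas phase, the change from B3LYP-D3(BJ)/def2-SVP to M06-2X/def2-TZVP//B3LYP-D3(BJ)/def2-SVP raises the barrier, counted from the minimum at the reactant end of the path, by 8.4 kcal/mol. The corresponding energy change of the step is a 48.0 kcal/mol reaction energy in electronic energy between the minima at the two ends of the path at M06-2X/def2-TZVP//B3LYP-D3(BJ)/def2-SVP in the gas phase.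

The remaining single point assigns the step a barrier of 89.8 kcal/mol in electronic energy above the minimum at the reactant end of the path at ωB97M-V/def2-TZVP//B3LYP-D3(BJ)/def2-SVP in the gas phase, accompanied by a 50.2 kcal/mol reaction energy in electronic energy between the minima at the two ends of the path at ωB97M-V/def2-TZVP//B3LYP-D3(BJ)/def2-SVP in the gas phase. What is shown concerns these four levels and this one saddle point only, and for this single point in electronic energy in the gas phase, the change from B3LYP-D3(BJ)/def2-SVP to ωB97M-V/def2-TZVP//B3LYP-D3(BJ)/def2-SVP raises the barrier, counted from the minimum at the reactant end of the path, by 8.8 kcal/mol.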